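The opening thought on reading `COC(=O)[C@@:4]12[C@@](C)(Cl)C[C@@H:9]([CH:5]=[CH:6]1)[O:3][C:7]2=O>>COC(=O)[C:4]1=[CH:6][CH:5]=[CH:9]C[C@]1(C)Cl.O=[C:7]=[O:3]` concerns the bridge. A lactone unit, with O3 on C9 and C7 on C4, spans the six-membered carbocycle, and C4 also carries the ester group. The ring carbon next to C4 bears a chlorine atom and a methyl group. The step drawn here, read from left to right, is a retro-Diels-Alder loss of carbon dioxide from the bicyclic adduct of a 2-pyrone and an alkene. Two bonds break in the drawing, C4-C7 and C9-O3. C4-C6 and C5-C9 rise to a double bond, C6-C5 drops to a single bond, and O3-C7 rises to a double bond in the carbon dioxide.

The forecaster pictured a single saddle point with both breaking bonds stretched. The forecaster judged C9-O3 to be the weaker of the pair. It expected allylic character to emerge on C9 beside the C5-C6 double bond, so this bond should stretch the further. The forecaster reasoned that C4-C7 should stretch less, given the ester group on C4 and the substituted quaternary carbon beside it. The forecaster argued that carbon dioxide and the conjugated diene should make the step run strongly downhill. It reasoned that this pull should move the saddle point toward the reactant side. It reasoned too that the rupture of two sigma bonds should still have to be paid for in the barrier. The forecaster concluded that the stretch on both bonds should make the transition state central.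

The calculation takes up these questions in turn, beginning with the distances. For the carbon-carbon bond of the bridge, the path opens from a C4-C7 distance of 1.55 Å at the reactant end of the path and arrives at a C4-C7 distance of 1.85 Å at the transition state. The forecast of 2.05 Å for C4-C7 came out 0.20 Å too long. The carbon-oxygen bond to the ring opens from a C9-O3 distance of 1.46 Å at the reactant end of the path and arrives at a C9-O3 distance of 2.12 Å at the transition state. The forecast of 2.25 Å for C9-O3 came out 0.13 Å too long, which counts as a hit.

Distances alone leave open how far each bond has travelled, and a second measure helps here: by bond order is meant the Wiberg bond order in the IAO basis, by charge the IAO charge, at B3LYP-D3(BJ)/def2-SVP. The bond order of C4-C7 at the transition state, 0.54, is larger than that of C9-O3, 0.29. Inside the ring, the saddle point carries C4-C6 with a bond order of 1.21 at the transition state, C5-C9 with a bond order of 1.38 and C6-C5 with a bond order of 1.51. The departing unit has O3-C7 with a bond order of 1.51. Counted between the two ends of the path, C4-C7 has made 39% of its change in bond order, and C9-O3 has made 67% of its change in bond order. On average the two breaking bonds stand at 53% of their change in bond order. The blind forecast that the transition state would be central holds: this is a central transition state. The path runs in one stage, and along the path C9-O3 changes before C4-C7.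

The charges on the departing unit can be read along the same path. The oxygen appears as O3 with a charge of -0.33 e at the reactant end of the path and O3 with a charge of -0.43 e at the transition state. Its carbon partner appears as C7 with a charge of 0.51 e at the reactant end of the path and C7 with a charge of 0.53 e at the transition state.

Energy is the remaining question. Unless something else is named, an energy here is an electronic energy at ωB97M-V/def2-TZVP on geometries from B3LYP-D3(BJ)/def2-SVP in the gas phase, and a barrier is counted from the minimum at the reactant end of the path. The step as a whole comes with a reaction energy in electronic energy between the minima at the two ends of the path at ωB97M-V/def2-TZVP//B3LYP-D3(BJ)/def2-SVP in the gas phase that comes to -12.0 kcal/mol. For the saddle point, with the saddle point and the minima on both sides kept as optimised at B3LYP-D3(BJ)/def2-SVP, the barrier in electronic energy above the minimum at the reactant end of the path in the gas phase comes to 27.8 kcal/mol at B3LYP-D3(BJ)/def2-SVP, 27.7 kcal/mol at B3LYP/6-31G(d), 25.7 kcal/mol at B3LYP-D3(BJ)/def2-TZVP, 35.0 kcal/mol at ωB97X-D/def2-SVP and 34.8 kcal/mol at ωB97M-V/def2-TZVP. The blind forecast of 28.0 kcal/mol for the barrier in electronic energy above the minimum at the reactant end of the path at ωB97M-V/def2-TZVP//B3LYP-D3(BJ)/def2-SVP in the gas phase came out 6.8 kcal/mol too low.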